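`[H]/N=[C:4](\[C-:8]=[NH2+:9])[C:3](N)=O`

A primary amide group on C3, an imine nitrogen on C4 and a nitrogen with two hydrogens, N9, on C8 sit at the reacting atoms of the step `[H]/N=[C:4](\[C-:8]=[NH2+:9])[C:3](N)=O>>N=[C:4]=[C:8]([C:3](N)=O)[NH2:9]`. The class of this step gathers steps that start from one molecule, drawn from a public data set and recomputed alike, in each of which, as here, a carbon-carbon bond forms, a carbon-carbon bond breaks, a carbon-carbon single bond becomes a double bond and a carbon-nitrogen double bond becomes a single bond. Of a structure only the changing bonds, and which of them have an atom in common, decide on membership; 10 non-hydrogen atoms is the largest member's size. The reactant is an open chain in which C4 stands between C3 and C8. C3 is the carbonyl carbon of the amide, bearing its oxygen and its amino nitrogen. C4 bears the imine nitrogen, which carries one hydrogen, through a double bond. C8 is bonded to C4 and N9 and carries a formal negative charge, while N9 carries a formal positive charge, and the molecule as a whole is neutral. The amide group moves from C4 to C8: C3-C8 forms and C3-C4 breaks. In the same step C8-N9 drops to a single bond and C8-C4 rises to a double bond. At the saddle point C3, C4 and C8 form a three-membered ring, with N9 outside it. The product is a ketenimine with no formal charges: C4 now bears the imine nitrogen and a double bond to C8, and C8 bears the amide group and N9 as an amino group.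
Geometries from B3LYP-D3(BJ)/def2-SVP; on them electronic energies in the gas phase, barriers from the minimum at the reactant end of the path. 30.3 kcal/mol at M06-2X/def2-TZVP, 33.6 kcal/mol at ωB97M-V/def2-TZVP: this step's barrier moves by +3.3 kcal/mol between the two. Over 137 steps of the class, computed alike, that change has a median of +2.1 kcal/mol; its middle eight tenths run from +1.2 kcal/mol to +2.8 kcal/mol: this step lies over the upper end of that span. For a next step computed alike expect the barrier at ωB97M-V/def2-TZVP within 0.9 kcal/mol of its barrier at M06-2X/def2-TZVP plus the class's median: of the steps counted, eight of ten or more bear that out. Left as it stands, this step's 30.3 kcal/mol at M06-2X/def2-TZVP lies 3.3 kcal/mol from its barrier at ωB97M-V/def2-TZVP; the sum with the median, 32.4 kcal/mol, is 1.2 kcal/mol off, outside the allowance. The 137 steps counted include this step.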